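`C/[N+:7]([O-:2])=[CH:5]/C1CC1.O=C1OC[CH:6]=[CH:4]1>>C[N:7]1[O:2][C@@H:4]2C(=O)OC[C@@H:6]2[C@@H:5]1C1CC1`

`C/[CH:5]=[N+:7](/C)[O-:2].O=C1OC[CH:6]=[CH:4]1>>C[C@@H:5]1[N:7](C)[O:2][C@@H:4]2C(=O)OC[C@H:6]12`

Taken from left to right as drawn, each of the two reactions is a 1,3-dipolar cycloaddition of a nitrone to an alkene.

Same in both: the alkene partner `O=C1[CH:4]=[CH:6]CO1`, a five-membered ring with a ring oxygen, a carbonyl group and a double bond between C4 and C6, where C4 is the alkene carbon next to the carbonyl carbon. Same nitrone core as well: N7 carries a methyl group and O2, and has a double bond to C5, with a formal plus on N7 and a formal minus on O2.

So each left-hand side is two separate molecules, a nitrone and that alkene. Each right-hand side is one neutral molecule with two fused rings. Two bonds are new, for both members alike: C5-C6 forms and O2-C4 forms. They close a new ring running O2, N7, C5, C6, C4, and it shares the C4-C6 bond with the old ring. C5-N7 drops to a single bond, C4-C6 drops to a single bond, and the formal charges are gone.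

The one changed group stands on C5: a cyclopropyl group in the cyclopropyl member, a methyl group in the methyl member. On the left-hand side it is directly on the double-bonded carbon of the nitrone. On the right-hand side it is still directly on C5, now a ring carbon bonded to N7 and C6. That puts it on an atom whose bonds change, on both sides.

Right-hand side less left-hand side, taken between the separate, relaxed molecules of the two sides: that is either member's reaction energy; at neither level is a structure relaxed again: reactants and products stand as optimised at B3LYP-D3(BJ)/def2-SVP; gas phase and electronic energy are common to the four reaction energies; lower means further towards the negative; at 1.0 kcal/mol or less apart, two reaction energies are too close to call.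

At B3LYP-D3(BJ)/def2-SVP, -25.0 kcal/mol is computed as the reaction energy of the cyclopropyl member, -24.0 kcal/mol as that of the methyl member: a difference of 1.0 kcal/mol, too close to call.

The reaction energies at ωB97M-V/def2-TZVP are -28.7 kcal/mol (the cyclopropyl member) and -27.0 kcal/mol (the methyl member), so that the cyclopropyl member lies 1.7 kcal/mol lower.

The difference, the methyl member's reaction energy less the cyclopropyl member's, is itself a reaction energy: that of a formal exchange, the methyl member's reaction run forwards and the cyclopropyl member's run backwards.

On going from B3LYP-D3(BJ)/def2-SVP to ωB97M-V/def2-TZVP the reaction energy of the cyclopropyl member shifts by -3.7 kcal/mol, the one of the methyl member by -3.0 kcal/mol; the difference between the two changes by 0.7 kcal/mol, from +1.0 kcal/mol to +1.7 kcal/mol.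

In this class, where 534 pairs of 643 reactions are counted, a pair's difference changes by a median of 0.8 kcal/mol, against 3.7 kcal/mol for a reaction energy alone, both as sizes; in eight pairs out of ten the change is 1.6 kcal/mol or less; 385 pairs can be ranked at B3LYP-D3(BJ)/def2-SVP, and at ωB97M-V/def2-TZVP the ranking is unchanged in 341, reversed in 1 and lost, as too close, in 43; this pair is one of the pairs counted for the class.

In the case of one more pair from this class, the difference at ωB97M-V/def2-TZVP can be put equal to the one at B3LYP-D3(BJ)/def2-SVP, a rule that is off by 1.6 kcal/mol or less eight times out of ten; the lower member stays the lower in 341 of 385 pairs that can be ranked; single reaction energies are shifted at least twice as much, 3.7 kcal/mol against 0.8 kcal/mol in the median; the counts compare one setting with the other and give no verdict on either level.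

This pair: a change of 0.7 kcal/mol in the difference, within the 1.6 kcal/mol that covers eight pairs in ten; the call is too close at B3LYP-D3(BJ)/def2-SVP; at ωB97M-V/def2-TZVP the lower reaction energy belongs to the cyclopropyl member.

How often such an estimate holds was counted on some computed cases of the class; for further cases it may hold less often.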